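What are the barrier and the transition state of the step `CN(C)C(=O)[C:7]1=[CH:2][N:9](C)[C:6](=[O:1])[C:4]1=O>>CN(C)C(=O)[C:7](/[CH:2]=[N:9]/C)=[C:4]=O.[C-:6]#[O+:1]`?

The forecaster pictured the rest of the ring opening into a conjugated chain as C6 departed with O1. The step drawn here, read from left to right, is a loss of carbon monoxide from a pyrrole-2,3-dione to an imidoylketene.

The reactant is a five-membered ring with two adjacent carbonyl groups. The ring nitrogen N9 carries a methyl group, C7 carries the dimethylamide group, and C2 carries one hydrogen. C7 and C2 are joined by a double bond in the ring, and C4 stands next to C7. Two bonds break, N9-C6 and C6-C4, and C6 leaves with O1 as carbon monoxide. On the product side, N9-C2 is drawn as a double bond, C4-C7 is drawn as a double bond, C7-C2 is drawn as a single bond, and C6-O1 is drawn as a triple bond. C4 keeps its oxygen and stays bonded to C7, which keeps the dimethylamide group.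

The forecaster expected the lone pair on N9 to turn away from the lactam carbonyl and into the N9-C2 bond. The forecaster reasoned that this lone pair should strengthen N9-C6 as an amide bond. The forecaster argued that a bond between two carbonyl carbons such as C6-C4 should be weak. A saddle point with C6-C4 mostly broken and N9-C6 still largely intact was therefore expected. The forecaster concluded that such a mix would put the transition state roughly midway between reactant and product. The forecaster assumed that the cost of breaking two ring bonds would be partly repaid by conjugation across the open chain. The barrier should then reflect that balance.

Now the calculation, taken in order: the energy, then the lengths, then the look of the saddle point. On the energies, unless something else is named, an energy here is an electronic energy at ωB97X-D/def2-TZVP on geometries from B3LYP-D3(BJ)/def2-SVP in the gas phase and a barrier is counted from the reactant at its lowest located minimum. The balance between the two sides of the step is a reaction energy that comes to 32.0 kcal/mol in electronic energy between the separate, relaxed molecules of the two sides at ωB97X-D/def2-TZVP//B3LYP-D3(BJ)/def2-SVP in the gas phase. The climb to the saddle point comes out as a 43.8 kcal/mol barrier in electronic energy above the reactant at its lowest located minimum at ωB97X-D/def2-TZVP//B3LYP-D3(BJ)/def2-SVP in the gas phase. The blind forecast of 35.0 kcal/mol for the barrier in electronic energy above the reactant at its lowest located minimum at ωB97X-D/def2-TZVP//B3LYP-D3(BJ)/def2-SVP in the gas phase came out 8.8 kcal/mol too low. The path has a single stage.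

The next question is how wide the ring has opened at the saddle point. The nitrogen side of the ring shows N9-C6 measuring 1.40 Å at the reactant end of the path, then N9-C6 measuring 2.13 Å at the transition state. The forecast of 1.62 Å for N9-C6 came out 0.51 Å too short. The ketone side shows C6-C4 measuring 1.57 Å at the reactant end of the path, then C6-C4 measuring 2.27 Å at the transition state. The forecast of 2.15 Å for C6-C4 came out 0.12 Å too short, which counts as a hit.

The remaining question concerns the electronic look of the saddle point, and here the charges are IAO charges and the bond orders are of Wiberg's kind, in the IAO basis, at B3LYP-D3(BJ)/def2-SVP. The atoms N9, C2, C7 and C4 show a bond order of 1.78 for N9-C2 at the transition state, a bond order of 1.12 for C7-C2 and a bond order of 1.47 for C4-C7. The departing unit shows a bond order of 2.35 for C6-O1. The leaving carbon appears as C6 with a charge of 0.38 e at the reactant end of the path, then C6 with a charge of 0.19 e at the transition state. Its neighbour on the ketone side appears as C4 with a charge of 0.30 e at the reactant end of the path, then C4 with a charge of 0.43 e at the transition state. The ring nitrogen appears as N9 with a charge of -0.15 e at the reactant end of the path, then N9 with a charge of -0.22 e at the transition state.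

That leaves the two bonds that break. The bond order of N9-C6 at the transition state, 0.28, and that of C6-C4, 0.24, are about the same. N9-C6 has made 76% of its change in bond order at the transition state, and C6-C4 has made 72% of its change in bond order. The two breaking bonds have made 74% of their change in bond order on average. The blind forecast that the transition state would be central does not hold: this is a late transition state.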